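`CC/[CH:3]=[N+:9](/C)[O-:4].C[CH:7]=[S:6]`

An ethyl group and one hydrogen sit on C3 of the nitrone, a methyl group sits on the neighbouring N9, and a methyl group and one hydrogen sit on C7 of the thiocarbonyl partner: `CC/[CH:3]=[N+:9](/C)[O-:4].C[CH:7]=[S:6]>>CC[C@@H:3]1[N:9](C)[O:4][C@@H:7](C)[S:6]1`. The step drawn here, read from left to right, is a 1,3-dipolar cycloaddition of a nitrone to a thiocarbonyl group. In the nitrone, C3 is double-bonded to N9, which bears a formal positive charge, and O4, bonded to N9, bears a formal negative charge. In the partner, C7 is double-bonded to S6. The product `CC[C@H:3]1[S:6][C@H:7](C)[O:4][N:9]1C` is a five-membered ring of two carbons, one nitrogen, one oxygen and one sulfur. C3-S6 and O4-C7 are the new bonds, and C3-N9 and S6-C7 each drops to a single bond. N9 and O4 carry no formal charge on the product side. C3 now bears its ethyl group, its hydrogen, N9 and S6; C7 bears its methyl group, its hydrogen, O4 and S6. Both are stereocentres, each with its configuration drawn. The comparison is of electronic energies in the gas phase; each reaction energy is taken between the separate, relaxed molecules of the two sides; one set of geometries, optimised at B3LYP-D3(BJ)/def2-SVP, serves both levels. This step's reaction energy is -20.6 kcal/mol at B3LYP/def2-SVP and -28.4 kcal/mol at B3LYP-D3(BJ)/def2-SVP: the reaction energy shifts by -7.8 kcal/mol. Over 40 counted steps of this class, the median shift is -7.9 kcal/mol and eight of ten fall between -9.8 kcal/mol and -6.5 kcal/mol; this step is among those counted and lies inside that span. On a further step of the class, the estimate of the reaction energy at B3LYP-D3(BJ)/def2-SVP is the value at B3LYP/def2-SVP less 7.9 kcal/mol, allowing 1.9 kcal/mol, as far as that span reaches from the median; that margin is on the change of level alone. On this step: -20.6 kcal/mol less 7.9 kcal/mol gives -28.5 kcal/mol; the calculation at B3LYP-D3(BJ)/def2-SVP has -28.4 kcal/mol; the two values lie 0.1 kcal/mol apart, inside the margin.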